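Which bonds have to be made and broken in the step `FC(F)[C:5]([CH:10]=[C:9]=[O:4])=[O:6].C[CH:3]=[O:2]>>C[C@H:3]1[O:6][C:5](C(F)F)=[CH:10][C:9](=[O:4])[O:2]1`, and what stands on each side of it?

As drawn, from left to right, this step is a [4+2] cycloaddition of an alpha-oxoketene with a carbonyl compound to a 1,3-dioxin-4-one.

O6-C3 and C9-O2 are the two bonds to be made, and both are new on the product side. No atom leaves its partner, and no connection between two atoms is gone outright; what is gone are three double bonds. O6-C5 drops to a single bond, C10-C9 drops to a single bond and C3-O2 drops to a single bond, while C5-C10 rises to a double bond. On the left stands the alpha-oxoketene `[O:4]=[C:9]=[CH:10][C:5](=[O:6])C(F)F`: C9 is the ketene carbon, doubly bonded to both O4 and C10; C10 carries one hydrogen and is joined to C5; and C5 is a ketone carbon bearing O6 and a difluoromethyl group. Beside it stands the aldehyde `C[CH:3]=[O:2]`, whose carbonyl carbon C3 bears a methyl group and a hydrogen and whose oxygen is O2. On the right stands one molecule, `C[C@@H:3]1[O:2][C:9](=[O:4])[CH:10]=[C:5](C(F)F)[O:6]1`, a six-membered ring holding two oxygen atoms. In it C3 is a stereocentre between O2 and O6, C5 is an alkene carbon bearing the difluoromethyl group, and C9 is the carbonyl carbon of a ring ester, with O4 outside the ring.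

Reaction energies are differences between the separate, relaxed molecules of the two sides; the two levels differ in how the energy is computed, not in the structures: the geometries are those of B3LYP-D3(BJ)/def2-SVP; electronic energies in the gas phase are used throughout. For this step the calculation gives a reaction energy of -27.9 kcal/mol at B3LYP/def2-SVP and of -32.2 kcal/mol at B3LYP-D3(BJ)/def2-SVP; the shift is -4.3 kcal/mol. Within the class, over 473 counted steps, the same change of level shifts the reaction energy by -6.1 kcal/mol in the median, by -7.6 kcal/mol to -4.3 kcal/mol in eight of ten; among those counted, this step lies at the upper end of that span. As to a further step of the class, the reaction energy at B3LYP-D3(BJ)/def2-SVP is estimated as the one at B3LYP/def2-SVP less 6.1 kcal/mol, with a margin of 1.8 kcal/mol, as far as that span reaches from the median; what the margin covers is the shift's spread among the counted steps, not the error of either level. For this step the rule yields -27.9 kcal/mol less 6.1 kcal/mol, that is -34.0 kcal/mol, against -32.2 kcal/mol at B3LYP-D3(BJ)/def2-SVP; the difference, 1.8 kcal/mol, is inside the margin.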